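I start with the drawing and go atom by atom: `Clc1cccc(C[C:5]#[CH:2])c1.Cl[B:7](Cl)[Cl:9]>>Clc1cccc(C/[C:5](=[CH:2]/[Cl:9])[B:7](Cl)Cl)c1`. The alkyne is terminal. C2 carries one hydrogen and nothing else. C5 carries a methylene group, and that methylene ties it to a benzene ring with a chlorine in the meta position. That ring chlorine takes no part in the change as drawn. The other partner is boron trichloride: B7 holds three chlorines, and Cl9 is one of them.

Now I compare the two sides. On the right, C5 holds boron, which keeps two chlorines. C2 holds Cl9 and its hydrogen. C5 and C2 are drawn with a double bond. I count the changes: C5-B7 forms, C2-Cl9 forms, and B7-Cl9 breaks. That makes two bonds formed and one broken. As drawn, from left to right, this step is a haloboration of an alkyne, boron and the halogen adding to one side over four centres.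

So I have the step, and I have my questions. How high is its barrier? From which starting point do I count it? Does that number move when I keep the structures and change the level? Does it move when I add a medium?

I need energies now. What follows is electronic energy at ωB97M-V/def2-TZVP on geometries from B3LYP-D3(BJ)/def2-SVP in the gas phase, with each barrier counted from the separated molecules, wherever nothing else is named. The calculation gives this saddle point a barrier that comes to 18.1 kcal/mol above the separated molecules, in electronic energy at ωB97M-V/def2-TZVP//B3LYP-D3(BJ)/def2-SVP in the gas phase.

Next, the starting point. Two partners can also meet before they react, and the minimum they form is a zero of its own. The same saddle point has a barrier that comes to 24.2 kcal/mol above the complex of the two partners, in electronic energy at ωB97M-V/def2-TZVP//B3LYP-D3(BJ)/def2-SVP in the gas phase. How far apart do the two zeros lie on the level of the geometries? Counted from the complex of the two partners the barrier in electronic energy at B3LYP-D3(BJ)/def2-SVP in the gas phase is 8.7 kcal/mol higher than counted from the separated molecules. The depth of the complex is no sharp number here: in a double-zeta basis close partners borrow each other's basis functions, and that lowers both the complex and the transition state by a few kcal/mol against the separated molecules.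

I turn to the level and keep every structure fixed. Level after level on the same structures (the saddle point and the minima on both sides, from B3LYP-D3(BJ)/def2-SVP), the barrier in electronic energy above the separated molecules in the gas phase reads 13.0 kcal/mol at B3LYP-D3(BJ)/def2-SVP, 20.5 kcal/mol at M06-2X/def2-TZVP, 18.1 kcal/mol at ωB97X-D/6-311+G(d,p) and 18.1 kcal/mol at ωB97M-V/def2-TZVP. I take the shifts one at a time. Going from B3LYP-D3(BJ)/def2-SVP to M06-2X/def2-TZVP//B3LYP-D3(BJ)/def2-SVP, in electronic energy in the gas phase, raises the barrier, counted from the separated molecules, by 7.5 kcal/mol. Going from B3LYP-D3(BJ)/def2-SVP to ωB97X-D/6-311+G(d,p)//B3LYP-D3(BJ)/def2-SVP, in electronic energy in the gas phase, raises the barrier, counted from the separated molecules, by 5.1 kcal/mol.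

The medium comes last, with two solvents and two continuum models for each. I begin with the polar nitrile. The barrier, counted from the separated molecules, falls by 3.7 kcal/mol on the way from the gas phase into a conductor-like polarizable continuum model of acetonitrile, at B3LYP-D3(BJ)/def2-SVP, in electronic energy. In the second model, the barrier, counted from the separated molecules, falls by 3.3 kcal/mol on the way from the gas phase into the SMD (solvation model based on density) continuum model of acetonitrile, at B3LYP-D3(BJ)/def2-SVP, in electronic energy. I move on to the aromatic solvent. The barrier, counted from the separated molecules, falls by 1.9 kcal/mol on the way from the gas phase into a conductor-like polarizable continuum model of toluene, at B3LYP-D3(BJ)/def2-SVP, in electronic energy. In its second model, the barrier, counted from the separated molecules, moves by 0.9 kcal/mol on the way from the gas phase into the SMD (solvation model based on density) continuum model of toluene, at B3LYP-D3(BJ)/def2-SVP, in electronic energy: the two values count as about the same.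

Where does the step lead? I go to the product, `Cl/C=C(/Cc1cccc(Cl)c1)B(Cl)Cl`. The path has a reaction energy of -11.7 kcal/mol between the minima at the two ends of the path, in electronic energy at ωB97M-V/def2-TZVP//B3LYP-D3(BJ)/def2-SVP in the gas phase. The path also shows a reaction energy of -13.0 kcal/mol between the minima at the two ends of the path, in electronic energy at B3LYP-D3(BJ)/def2-SVP in the gas phase.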